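Start with the partners as drawn. In `C=[CH:3][NH2:9]` a nitrogen, N9, stands on C3, the inner carbon of a carbon-carbon double bond, and N9 bears two hydrogens. In `C=CNN` the same nitrogen bears an amino group in place of one of these hydrogens. Call the first the hydrogen member and the second the amino member. The partner in both reactions is `N/[CH:5]=[CH:4]\O`, with an amino group on C5 and a hydroxyl group on C4, the two carbons of its double bond.

The step takes N9 from C3 to C4. C5-C3 forms, C4-N9 forms, N9-C3 breaks, and C4-C5 drops to a single bond. C3, C5, C4 and N9 form a ring of four atoms at the transition state. The group that differs sits directly on N9, an atom that gains one bond and loses another.

What does a group on that atom do to the height of the barrier? The level is ωB97M-V/def2-TZVP//B3LYP-D3(BJ)/def2-SVP in the gas phase and the energies are given in electronic energy, unless something else is named; a barrier is counted from the complex of the two partners. In the calculation, going from the hydrogen member to the amino member lowers the barrier in electronic energy above the complex of the two partners at ωB97M-V/def2-TZVP//B3LYP-D3(BJ)/def2-SVP in the gas phase by 1.3 kcal/mol, from 63.6 kcal/mol to 62.3 kcal/mol.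

That leaves the transition states themselves. By bond order is meant the Wiberg bond order in the IAO basis, at B3LYP-D3(BJ)/def2-SVP. N9 carries the change. The bond to ask about next is C4-N9: how far has it come in each member? The share of its change in bond order that C4-N9 has made at the transition state of the hydrogen member, 47%, is smaller than the share of its change in bond order that N9-C4 has made at the transition state of the amino member, 74%. As for the distance, C4-N9 at the transition state of the hydrogen member, 1.95 Å, is longer than N9-C4 at the transition state of the amino member, 1.61 Å.

The new carbon-carbon bond, C5-C3, has at one end the carbon that N9 leaves. How far has this one come? The share of its change in bond order that C3-C5 has made at the transition state of the amino member, 42%, is smaller than the share of its change in bond order that C5-C3 has made at the transition state of the hydrogen member, 78%. For its length, C5-C3 at the transition state of the hydrogen member, 1.65 Å, is shorter than C3-C5 at the transition state of the amino member, 2.12 Å. Which of the two new bonds stands further on within each member? At the transition state of the hydrogen member, C4-N9 is less advanced than C5-C3, and at the transition state of the amino member, N9-C4 is further along than C3-C5.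

The bond that breaks remains. What has happened to N9-C3 by the transition state? The two members are about the same in the N9-C3 distance and the share of its change in bond order that N9-C3 has made, all at the transition state. Set against the new bonds, C5-C3 is further along than N9-C3 at the transition state of the hydrogen member, and at the transition state of the amino member, N9-C4 is further along than N9-C3. The two distances at N9 can stand side by side as well: C4-N9 at the transition state of the hydrogen member, 1.95 Å, is longer than N9-C3, 1.54 Å, and N9-C4 at the transition state of the amino member, 1.61 Å, is longer than N9-C3, 1.51 Å.

Where on the path do these saddle points lie? The transition state is central in both members.

And where does the step end, with N9 on C4 and C3 joined to C5? As computed, the reaction energy in electronic energy between the minima at the two ends of the path at ωB97M-V/def2-TZVP//B3LYP-D3(BJ)/def2-SVP in the gas phase for the amino member, -10.7 kcal/mol, is higher than that for the hydrogen member, -12.5 kcal/mol.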